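In `C[C:8]#[N+:3][N-:4]/[C:6](C)=[N:1]/c1ccc(F)cc1>>C[c:8]1[n:3][n:4][c:6](C)[n:1]1-c1ccc(F)cc1` one bond has to be made, C8-N1, and no bond is broken outright. As drawn, from left to right, this step is a ring closure of an N-imidoyl nitrile imine to a 4H-1,2,4-triazole.

What does the drawing put around these atoms? C8 carries a methyl group and is drawn triple-bonded to N3, which bears the formal plus charge. N4 bears the formal minus charge and is drawn with a single bond to C6. C6 carries the second methyl group and a double bond to N1, and N1 holds the fluorophenyl group. C8, N3, N4, C6 and N1 make up the ring of the product. The ends of this chain have to meet, and the bonds between them have to adjust.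

What has to be known here? How long is the new bond at the saddle point, and how much of it exists there? Bond orders are Wiberg bond orders in the IAO basis and charges are IAO charges, at B3LYP-D3(BJ)/def2-SVP. The optimised structures have C8-N1 at 2.47 Å at the transition state, against C8-N1 at 1.38 Å at the product end of the path. The bond order at the saddle point settles the second question: the calculation has C8-N1 with a bond order of 0.17 at the transition state, and C8-N1 stands at 11% of its change in bond order. And the bonds of the chain? Their values are C8-N3 with a bond order of 2.28, N4-C6 with a bond order of 1.20 and C6-N1 with a bond order of 1.63. This is an early transition state.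

Do the two ring-closing atoms carry a different charge by then? The carbon end has C8 with a charge of 0.09 e at the reactant end of the path and C8 with a charge of 0.15 e at the transition state. The nitrogen end has N1 with a charge of -0.37 e at the reactant end of the path and N1 with a charge of -0.35 e at the transition state.

How high is the climb to this structure, and can one functional be trusted with it? Barriers are counted from the minimum at the reactant end of the path; unless something else is named they are given in electronic energy, in the gas phase, at ωB97X-D/def2-TZVP//B3LYP-D3(BJ)/def2-SVP. The barrier in electronic energy above the minimum at the reactant end of the path in the gas phase, always with the saddle point and the minima on both sides as optimised at B3LYP-D3(BJ)/def2-SVP, comes to 5.2 kcal/mol at B3LYP-D3(BJ)/def2-SVP, 4.9 kcal/mol at B3LYP-D3(BJ)/def2-TZVP, 5.7 kcal/mol at M06-2X/6-31G(d), 6.3 kcal/mol at M06-2X/def2-TZVP and 5.2 kcal/mol at ωB97X-D/def2-TZVP. Does a polar continuum change the answer? Going from the gas phase to the SMD (solvation model based on density) continuum model of acetonitrile at B3LYP-D3(BJ)/def2-SVP, in electronic energy, moves the barrier, counted from the reactant at its lowest located minimum, by 1.0 kcal/mol, which counts as about the same.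

How many stages does the path pass through? The path has a single stage. Where does the step end? The path closes with a -57.5 kcal/mol reaction energy in electronic energy between the minima at the two ends of the path at ωB97X-D/def2-TZVP//B3LYP-D3(BJ)/def2-SVP in the gas phase.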